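The question: for the step `C[C:9](=[O:1])[CH-:2][N+:4]#[C:8]c1ncco1>>C[c:9]1[o:1][c:8](-c2ncco2)[n:4][cH:2]1`, which bonds change, how far has each come at the transition state, and how high is the barrier?

On the left, C9 carries a methyl group and a double bond to O1. This acetyl group stands on C2, the carbon with one hydrogen and the formal negative charge. C2 is joined to N4, which bears the formal positive charge and a triple bond to C8. C8 carries an oxazole ring, attached through the ring carbon between its nitrogen and oxygen.

The step drawn here, read from left to right, is a ring closure of a C-acyl nitrile ylide to an oxazole.

The product `C[c:9]1[cH:2][n:4][c:8](-c2ncco2)[o:1]1` has two five-membered rings joined by a single bond. The new ring runs through O1, C8, N4, C2 and C9. One bond forms, C8-O1, and none breaks. In the drawing, C9-O1 drops to a single bond and C2-C9 rises to a double bond, while the triple bond C8-N4 becomes a double bond. The methyl group stays on C9 and the oxazole ring stays on C8.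

For the analysis, charges are IAO charges and bond orders are Wiberg bond orders in the IAO basis, at B3LYP-D3(BJ)/def2-SVP. How far has the new bond come at the transition state, and where do the other drawn changes stand? Do the two atoms being joined change their charges on the way there?

The optimised structures show C8-O1 at 2.43 Å at the transition state and C8-O1 at 1.36 Å at the product end of the path. C8-O1 stands at 12% of its change in bond order at the transition state. The same saddle structure has C2-C9 with a bond order of 1.14, C8-N4 with a bond order of 1.98 and C9-O1 with a bond order of 1.68. The transition state is early.

On the charges, the calculation places a charge of 0.00 e on C8 at the reactant end of the path and a charge of 0.07 e on C8 at the transition state. Next come a charge of -0.42 e on O1 at the reactant end of the path and a charge of -0.43 e on O1 at the transition state.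

Now the energies: the level is ωB97M-V/def2-TZVP//B3LYP-D3(BJ)/def2-SVP in the gas phase and the energies are given in electronic energy, unless something else is named; a barrier is counted from the minimum at the reactant end of the path. How high is the climb? The calculation gives a barrier in electronic energy above the minimum at the reactant end of the path at ωB97M-V/def2-TZVP//B3LYP-D3(BJ)/def2-SVP in the gas phase that comes to 2.2 kcal/mol. Where does the step end? It ends with a reaction energy of -48.1 kcal/mol in electronic energy between the minima at the two ends of the path at ωB97M-V/def2-TZVP//B3LYP-D3(BJ)/def2-SVP in the gas phase.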